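`C=C/[CH:8]=[N+:1](\C)[CH2-:9].N#CC[CH:4]=[CH2:5]`

C8-C4 and C9-C5 are the new bonds to make, and C8-N1 and C4-C5 are the double bonds that each drop to a single bond, in `C=C/[CH:8]=[N+:1](\C)[CH2-:9].N#CC[CH:4]=[CH2:5]>>C=C[C@@H:8]1[N:1](C)[CH2:9][CH2:5][C@H:4]1CC#N`. As drawn, from left to right, this step is a 1,3-dipolar cycloaddition of an azomethine ylide to an alkene.

The ylide, `C=C/[CH:8]=[N+:1](/[CH2-:9])C`, is a chain of three reacting atoms, C8, N1 and C9, with nitrogen in the middle. N1 carries a methyl group and the formal positive charge. C8 is the carbon doubly bonded to N1, and it holds one hydrogen and a vinyl group. C9 is a methylene end, singly bonded to N1, and it has the formal negative charge. The alkene, `[CH2:5]=[CH:4]CC#N`, is a four-carbon nitrile. C5 is its terminal methylene end, and C4 holds one hydrogen and a cyanomethyl group. The vinyl group and the cyano group stay as they are drawn on both sides of the arrow.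

The pairing is C8 with C4 and C9 with C5. C8-C4 forms between the two carbons that carry substituents, and C9-C5 forms between the two methylene ends. The product, `C=C[C@H:8]1[C@H:4](CC#N)[CH2:5][CH2:9][N:1]1C`, is a neutral five-membered ring of N1, C8, C4, C5 and C9, with both formal charges gone. In that ring N1 keeps its methyl group, C8 bears the vinyl group and one hydrogen, C4 bears the cyanomethyl group and one hydrogen, and both of these neighbouring carbons are stereocentres as drawn.

Gas phase, electronic energies, barriers from the complex of the two partners; the geometries come from B3LYP-D3(BJ)/def2-SVP. At M06-2X/def2-TZVP the saddle point lies 4.0 kcal/mol below the separated molecules and above the complex to which they first bind, 8.3 kcal/mol below them: the barriers here count from that complex. From M06-2X/def2-TZVP to ωB97M-V/def2-TZVP this step's barrier goes from 4.3 kcal/mol to 3.6 kcal/mol: by -0.7 kcal/mol. Its class, 308 steps computed alike, has a median of -0.3 kcal/mol for that change, with eight of ten from -0.6 kcal/mol to +0.2 kcal/mol: this step lies under the lower end of that span. Between M06-2X/def2-TZVP and ωB97M-V/def2-TZVP the class's median move is small, -0.3 kcal/mol: on a next step of this class computed alike it is the allowance that counts: 0.5 kcal/mol around the barrier at M06-2X/def2-TZVP with the median added, as in eight of ten or more of these steps. This step's own sum, 4.0 kcal/mol, misses its barrier at ωB97M-V/def2-TZVP by 0.4 kcal/mol: within the allowance; that allowance is the span's longer side: a step can lie beyond the nearer end of the span and within the allowance; with nothing added the two barriers lie 0.7 kcal/mol apart; this step is one of the 308 steps counted.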